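In `C=[C:2]([CH:3]=[O:6])[NH:1]N>>C=[C:2]1[O:6][C@@H:3]1[NH:1]N`, N1-C3 and C2-O6 have to be made and N1-C2 has to be broken: what is this step, and what barrier does it carry? What changes in this step is this: a carbon-nitrogen bond forms, a carbon-oxygen bond forms, a carbon-nitrogen bond breaks and a carbon-oxygen double bond becomes a single bond; the class of this step holds steps that start from one molecule, taken from two public data sets and computed anew, that share one pattern of such changes with it. Membership goes by the changing bonds and by which of them share an atom, not by what else the molecule bears; the largest member has 9 non-hydrogen atoms.

The reactant is an open-chain aldehyde with three carbons in its backbone. C2 is the middle carbon: a double bond ties it to a terminal methylene group, and single bonds tie it to C3 and to N1. C3 is the aldehyde carbon, with one hydrogen and a double bond to O6. N1 carries one hydrogen and a terminal amino group; the two nitrogens form a hydrazino group on C2. The four labelled atoms lie along a chain of three bonds, with N1 and C3 both neighbours of C2, and O6 a neighbour of C3 alone.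

The bond N1-C2 breaks, and N1-C3 forms. C2-O6 forms, and C3-O6 drops to a single bond. New in the product is a three-membered ring of C2, C3 and O6, an oxirane whose C2 bears an exocyclic methylene group. O6 now bears two single bonds in that ring. C3 bears its hydrogen and the hydrazino group through N1, and it is a stereocentre as drawn.

The geometries come from B3LYP-D3(BJ)/def2-SVP; the barriers, electronic energies in the gas phase, count from the minimum at the reactant end of the path. Between B3LYP-D3(BJ)/def2-SVP and ωB97M-V/def2-TZVP this step's barrier moves by -0.9 kcal/mol: from 92.7 kcal/mol to 91.8 kcal/mol. Of its class 109 steps are computed alike: for them that move has a median of -2.7 kcal/mol, and eight of ten lie between -5.6 kcal/mol and +1.6 kcal/mol: this step lies inside that span. The class moves by -2.7 kcal/mol in the median, by less than its allowance; on a single step the median may help or not; for a next step computed alike expect the barrier at ωB97M-V/def2-TZVP within 4.3 kcal/mol of its barrier at B3LYP-D3(BJ)/def2-SVP plus the class's median: of the steps counted, eight of ten or more bear that out. For this step the sum of 92.7 kcal/mol and the median is 90.0 kcal/mol; the barrier at ωB97M-V/def2-TZVP is 91.8 kcal/mol, 1.8 kcal/mol away, within the allowance; without the median the distance is 0.9 kcal/mol; on this step the median added makes the miss larger, not smaller. The 109 steps counted include this step.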